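Student: In `N[O:2][C@H:3](O)[C:9](O)=[O:1]>>N[O:2][C@@:9]1(O)[O:1][C@H:3]1O`, which bonds change, and how far does the barrier of this step depend on the kind of calculation?

Tutor: C9-O2 and C3-O1 have to be made, C3-O2 has to be broken, and C9-O1 drops to a single bond. Two carbon-oxygen bonds form, a carbon-oxygen bond breaks and a carbon-oxygen double bond becomes a single bond: this step and the other members of its class, steps that start from one molecule, taken from two public data sets and computed anew, share this pattern of bonds. The class takes in which changing bonds share an atom and leaves out all else in a structure; in size the members go up to 10 non-hydrogen atoms. Take the reactant, an open-chain molecule with two carbons, C3 and C9, joined to each other. C9 is the carbon of a carboxylic acid group: it bears the doubly bonded O1 and a hydroxyl group. C3 is a stereocentre that bears a hydrogen, a second hydroxyl group and O2, and O2 carries an amino group, which makes the substituent an aminooxy group. Its oxygen O2 and the carbonyl oxygen O1 stand on neighbouring carbons, and the two oxygens are the atoms that exchange partners here. New in the product is a three-membered ring of C3, C9 and O1, an epoxide in which O1 bears no hydrogen and links both carbons. C9 now bears the aminooxy group and its hydroxyl group, and C3 keeps only its hydrogen and hydroxyl group outside the ring. Gas phase, electronic energies, barriers from the minimum at the reactant end of the path; the geometries come from B3LYP-D3(BJ)/def2-SVP. At M06-2X/def2-TZVP this step's barrier is 63.2 kcal/mol, at ωB97M-V/def2-TZVP 61.0 kcal/mol: a move by -2.2 kcal/mol. Of its class 72 steps are computed alike: for them that move has a median of -3.0 kcal/mol, and eight of ten lie between -3.9 kcal/mol and -2.4 kcal/mol: this step lies over the upper end of that span. For a next step computed alike expect the barrier at ωB97M-V/def2-TZVP within 0.9 kcal/mol of its barrier at M06-2X/def2-TZVP plus the class's median: it held in eight of ten or more of these steps. This step's own barriers, 63.2 kcal/mol at M06-2X/def2-TZVP and 61.0 kcal/mol at ωB97M-V/def2-TZVP, differ by 2.2 kcal/mol; the class's median added gives a sum of 60.2 kcal/mol, 0.8 kcal/mol away: within the allowance; the allowance is the greater distance from the median to an end of the span, so a step past the end nearer the median may still lie within it. The 72 steps counted include this step.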